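The forecaster had only the drawing to go on: the allyl vinyl ether `CC(C)(C)/[CH:9]=[CH:8]/[CH2:7][O:4][CH:2]=[CH2:6]`, the aldehyde `CC(C)(C)[C@H:9]([CH2:6][CH:2]=[O:4])[CH:8]=[CH2:7]` that comes out of it, the list of bonds that change, and the note that the six reacting atoms C6, C2, O4, C7, C8 and C9 close up into a boat-shaped ring at the transition state. No energy, no distance and no bond order was on view.

The drawing itself says a fair amount. C6-C9 forms, and O4-C7 breaks. C2-O4 rises to a double bond and becomes the aldehyde carbonyl. C7-C8 rises to a double bond and becomes the terminal vinyl group of the product. C6-C2 drops to a single bond, and C8-C9 drops to a single bond. The tert-butyl group sits on C9, the carbon that takes the new carbon-carbon bond.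

From there the forecaster reasoned toward the geometry. It reasoned that a new bond made at a carbon carrying so large a group should still be rather long at the saddle point. The forecaster thought that the lone pairs on oxygen would help the carbon-oxygen bond to let go, so that the breaking should run somewhat ahead of the making. For the barrier, the forecaster assumed the chair path of the unsubstituted parent ether as a baseline and expected the boat shape to cost extra on top of it. It reasoned that the tert-butyl group would add a further penalty in the boat. As for the position of the saddle point, the forecaster judged that it should be central, since it pictured one bond as partly made, the other as partly broken, and the heat released as moderate.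

Now to the optimised structure, starting with the new carbon-carbon bond. The saddle point has C6-C9 at 2.45 Å at the transition state, against C6-C9 at 1.56 Å at the product end of the path. The blind forecast of 2.25 Å for C6-C9 at the transition state was 0.20 Å too short.

The ether bond is next. It starts with O4-C7 at 1.42 Å at the reactant end of the path, and the saddle point shows O4-C7 at 2.03 Å at the transition state. On this distance, the forecast of 1.95 Å for O4-C7 was 0.08 Å too short, which counts as a hit.

The vibration that carries the molecule over the top is a single imaginary frequency of 391i cm-1, and of the stretching of the two forming and breaking bonds in the imaginary mode, O4-C7 makes up 59%.

How far have the two bonds come by then? A word on definitions: bond orders are Wiberg bond orders in the IAO basis and charges are IAO charges, at B3LYP-D3(BJ)/def2-SVP. By that count, C6-C9 has covered 30% of the way to its product bond order at the transition state, while O4-C7 has covered 63% of the way to its product bond order. The four bonds that only change their order stand between single and double: the calculation finds a C2-O4 bond order of 1.45 and a C7-C8 bond order of 1.46, then a C6-C2 bond order of 1.50 and a C8-C9 bond order of 1.48. Over the pair that forms and breaks, the two forming and breaking bonds have made 47% of their change in bond order on average. Regarding where the saddle point lies, the blind forecast that the transition state would be central holds: the saddle point is central.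

What remains is the height of the climb. The convention for energies is this: unless something else is named, an energy here is a free energy (harmonic, 1 atm) at ωB97M-V/def2-TZVP on geometries from B3LYP-D3(BJ)/def2-SVP in the gas phase, and a barrier is counted from the minimum at the reactant end of the path. The rearrangement comes out with a -11.9 kcal/mol reaction energy in free energy (harmonic, 1 atm) between the minima at the two ends of the path at ωB97M-V/def2-TZVP//B3LYP-D3(BJ)/def2-SVP in the gas phase. Getting there through the boat takes a barrier of 36.8 kcal/mol in free energy (harmonic, 1 atm) above the minimum at the reactant end of the path at ωB97M-V/def2-TZVP//B3LYP-D3(BJ)/def2-SVP in the gas phase. The blind forecast of 32.0 kcal/mol for the barrier in free energy (harmonic, 1 atm) above the minimum at the reactant end of the path at ωB97M-V/def2-TZVP//B3LYP-D3(BJ)/def2-SVP in the gas phase was 4.8 kcal/mol too low.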